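In `C/[CH:1]=[C:7](\N)[C:4](C)(O)[NH:3]C>>C[CH:1](/[C:7](N)=[C:4](\C)O)[NH:3]C`, C1-N3 has to form and N3-C4 has to break. By its class are meant the steps of two public data sets, computed anew, that share its pattern of bonds formed, broken and changed in order between the same elements. Note to self, start with the reactant: an open chain, neutral, with one carbon-carbon double bond, C1-C7. C1 carries a hydrogen and a methyl group. C7 carries an amino group with two hydrogens, and its third neighbour is C4. C4 is a saturated carbon with four different substituents: a methyl group, a hydroxyl group, N3 and C7. No configuration is drawn at C4. N3 is a secondary amine nitrogen, with one hydrogen and one methyl group, and it is the atom that changes its carbon partner. As drawn, the methyl group on C1 and the amino group on C7 stand on the same side of the double bond.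

The chain C1, C7, C4 stays connected, and N3 goes from one end of it to the other. C1-N3 forms and N3-C4 breaks, so this is one bond made and one bond lost, and the product is an isomer of the reactant. C1-C7 drops to a single bond. C7-C4 rises to a double bond. At the saddle point the reacting atoms form a ring of four atoms: C1, N3, C4 and C7.

New in the product: C1 is now a saturated carbon bearing N3, with no configuration drawn, and the double bond has the amino group on C7 and the hydroxyl group on C4, drawn on the same side.

Barriers from the minimum at the reactant end of the path, in electronic energy, in the gas phase, on geometries optimised at B3LYP-D3(BJ)/def2-SVP. This step's barrier reads 69.8 kcal/mol at B3LYP/def2-SVP and 68.6 kcal/mol at B3LYP-D3(BJ)/def2-SVP, a move by -1.2 kcal/mol. For that change the class's median is -0.4 kcal/mol over 181 steps computed alike; eight of ten lie between -1.1 kcal/mol and +0.1 kcal/mol; this step lies under the lower end of that span. A small median move, -0.4 kcal/mol: what counts on a next step of this class computed alike is the allowance, 0.7 kcal/mol around the barrier at B3LYP/def2-SVP with the median added: it held in eight of ten or more of these steps. For this step the sum did not come within the allowance: 69.4 kcal/mol, 0.8 kcal/mol from its barrier at B3LYP-D3(BJ)/def2-SVP; with nothing added the two barriers lie 1.2 kcal/mol apart; this step is itself among the 181 steps counted.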